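`C[C@@H:2]([CH:1]=[CH2:4])[S:5][C:7]#[N:6]>>C/[CH:2]=[CH:1]\[CH2:4][N:6]=[C:7]=[S:5]`

`COc1ccc([C@H:2]([CH:1]=[CH2:4])[S:5][C:7]#[N:6])cc1>>COc1ccc(/[CH:2]=[CH:1]\[CH2:4][N:6]=[C:7]=[S:5])cc1`

Read from left to right, both reactions drawn here are of one class: each is a [3,3]-sigmatropic rearrangement of an allylic cyanate or thiocyanate to an isocyanate or isothiocyanate.

The methyl member and the 4-methoxyphenyl member share one reacting framework. Each reactant is an allylic thiocyanate: C2 carries the sulfur S5, S5 is bonded to C7, and C7 is triply bonded to N6. C2 is also bonded to C1, the inner carbon of a vinyl group whose methylene end is C4. In both reactions one bond forms, N6-C4, and one bond breaks, S5-C2. The C1-C4 double bond drops to a single bond, C2-C1 rises to a double bond, the triple bond N6-C7 becomes a double bond, and C7-S5 rises to a double bond. The six atoms C2, C1, C4, N6, C7 and S5 form a ring at the transition state. The one group that is changed stands on C2, an end of the bond that breaks. In the methyl member it is a methyl group; in the 4-methoxyphenyl member it is a benzene ring joined to C2 through one ring carbon and bearing a methoxy group at the para position. Each product is an allylic isothiocyanate, with N6 bonded to C4 and the changed group on the alkene carbon C2.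

One set of geometries, from B3LYP-D3(BJ)/def2-SVP, serves both kinds of energy, and the harmonic frequencies come from there too; the level and the medium stay the same throughout: B3LYP-D3(BJ)/def2-SVP, in the gas phase; at 1.0 kcal/mol or less a gap counts as too close to call; the zero of both barriers is the reactant at its lowest located minimum; the free energies are for 298.15 K, each molecule taken as an ideal gas at 1 atm.

In electronic energy one finds a barrier of 17.7 kcal/mol for the methyl member and of 15.2 kcal/mol for the 4-methoxyphenyl member; the 4-methoxyphenyl member's is the lower by 2.5 kcal/mol.

In free energy, the methyl member has a barrier of 18.0 kcal/mol and the 4-methoxyphenyl member one of 15.6 kcal/mol; the 4-methoxyphenyl member's is the lower by 2.4 kcal/mol.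

Between electronic energy and free energy the two barriers move by +0.3 kcal/mol (the methyl member) and +0.4 kcal/mol (the 4-methoxyphenyl member); taken as the 4-methoxyphenyl member's barrier less the methyl member's, the gap is -2.5 kcal/mol in electronic energy and -2.4 kcal/mol in free energy, a move of 0.1 kcal/mol.

With 209 pairs of 152 reactions of this class counted, a barrier's move has a median size of 0.6 kcal/mol, a gap's move one of 0.4 kcal/mol, and eight of ten gaps move by no more than 1.1 kcal/mol; of the 143 pairs whose gap is called in electronic energy, the order in free energy is the same in 127, the reverse in none and too close to call in 16; this pair is among those counted.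

As for a further pair of this class, the gap in electronic energy carries over to free energy as it is, within 1.1 kcal/mol in eight cases of ten; a single barrier moves further, though by less than twice as much: 0.6 kcal/mol in the median against 0.4 kcal/mol; what is counted is what the change of the kind of energy does to a pair's gap, not the error of the harmonic treatment.

The gap of this pair moves by 0.1 kcal/mol, which lies within the 1.1 kcal/mol that covers eight cases of ten; and the order stands: the lower barrier is the 4-methoxyphenyl member's in electronic energy and in free energy.

How often such an estimate holds was counted on some computed cases of the class; for further cases it may hold less often.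

Outside that comparison, on the same geometries, the more reliable ωB97M-V/def2-TZVP gives electronic barriers of 26.5 kcal/mol for the methyl member and 26.0 kcal/mol for the 4-methoxyphenyl member. By those values the two barriers are too close to rank. In free energy, by the same corrections as above, they become 26.8 kcal/mol for the methyl member and 26.4 kcal/mol for the 4-methoxyphenyl member, so there the two barriers are too close to rank.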